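Start with the groups that sit on the reacting atoms, as you can read them off the reaction as drawn: `C=CC[N+:9](=[CH2:4])[O-:2].CO[C:7](C)=[CH2:6]>>C=CC[N:9]1[CH2:4][C@:7](C)(OC)[CH2:6][O:2]1`. The step drawn here, read from left to right, is a 1,3-dipolar cycloaddition of a nitrone to an alkene.

What do you see on the left? The nitrone is `C=CC[N+:9](=[CH2:4])[O-:2]`. Its nitrogen, N9, carries a formal positive charge and an allyl group, whose own carbon-carbon double bond stands outside the labelled atoms. N9 is double-bonded to C4, a methylene end with two hydrogens, and single-bonded to O2, which carries the formal negative charge and has no other neighbour. The alkene is `[CH2:6]=[C:7](C)OC`. Which groups sit on its double bond? C7 bears a methyl group and a methoxy group, attached through the methoxy oxygen, and has no hydrogen at all. C6, at the other end, is a methylene end with two hydrogens.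

Which atoms meet? Read the labels on the right. C4 is now joined to C7, so the C4-C7 bond is new, and it links the methylene end of the nitrone to the alkene carbon with the methyl and methoxy groups. O2 is now joined to C6, so the O2-C6 bond is new as well. Two bonds form, then: one carbon-carbon and one carbon-oxygen. C4-N9 drops to a single bond, and C7-C6 drops to a single bond.

The product, `C=CC[N:9]1[CH2:4][C@:7](C)(OC)[CH2:6][O:2]1`, holds a new five-membered ring of N9, C4, C7, C6 and O2. C7 now bears its methyl and methoxy groups beside C4 and C6, and N9 and O2 carry no formal charge.

The geometries come from B3LYP-D3(BJ)/def2-SVP; the barriers, electronic energies in the gas phase, count from the separated molecules. This step's barrier is 15.4 kcal/mol at B3LYP-D3(BJ)/def2-SVP and 21.1 kcal/mol at B3LYP-D3(BJ)/def2-TZVP: it moves by +5.7 kcal/mol. Over 299 steps of the class, computed alike, that change has a median of +5.5 kcal/mol; its middle eight tenths run from +4.3 kcal/mol to +6.6 kcal/mol: this step lies inside that span. The barrier at B3LYP-D3(BJ)/def2-SVP with the class's median added came within 1.2 kcal/mol of the barrier at B3LYP-D3(BJ)/def2-TZVP in eight of ten or more of these steps: allow for as much on a next step of the class. For this step too the sum came within the allowance: 20.9 kcal/mol, 0.2 kcal/mol from its barrier at B3LYP-D3(BJ)/def2-TZVP.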